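For the step `CC[N+:4](=[CH2:6])[O-:7].C[C:9]#[C:5]Br>>CC[N:4]1[CH2:6][C:5](Br)=[C:9](C)[O:7]1`, which bonds are made and lost, and where does the step stand within its class? As drawn, from left to right, this step is a 1,3-dipolar cycloaddition of a nitrone to an alkyne. C6-C5 and O7-C9 have to be made; these are the two new bonds of the product side, and no pair of bonded atoms comes apart. N4-C6 drops to a single bond and C5-C9 drops to a double bond. On the left stand two molecules. The nitrone `[CH2:6]=[N+:4]([O-:7])CC` has N4, with a formal positive charge, joined to an ethyl group, to the methylene end C6 by a double bond, and to O7, which has a formal negative charge. The alkyne `C[C:9]#[C:5]Br` has C5 carrying bromine and C9 carrying a methyl group, with a triple bond between them. On the right stands one molecule, `CC[N:4]1[CH2:6][C:5](Br)=[C:9](C)[O:7]1`, a five-membered ring of N4, C6, C5, C9 and O7 with no formal charges. The energies are electronic, in the gas phase; a reaction energy is the difference between the separate, relaxed molecules of the two sides; only the level of the energy changes: the geometries are those of B3LYP-D3(BJ)/def2-SVP. From B3LYP/def2-SVP to B3LYP-D3(BJ)/def2-SVP this step's reaction energy goes from -48.4 kcal/mol to -55.0 kcal/mol, a shift of -6.6 kcal/mol. Over 416 counted steps of this class, the shift has a median of -6.9 kcal/mol, eight of ten from -8.7 kcal/mol to -5.4 kcal/mol; among those counted, this step lies inside that span. For a further step of this class, take 6.9 kcal/mol off its reaction energy at B3LYP/def2-SVP to estimate the one at B3LYP-D3(BJ)/def2-SVP; the margin is 1.8 kcal/mol (how far the span above reaches from its median); such a margin covers the move from one level to the other and says nothing of the error left at the second. On this step: -48.4 kcal/mol less 6.9 kcal/mol gives -55.3 kcal/mol; the value computed at B3LYP-D3(BJ)/def2-SVP is -55.0 kcal/mol, 0.3 kcal/mol away, inside the margin.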